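What did the forecaster have to go on? Only the drawn structures, the list of bonds that change, and the question. No length, bond order or energy from any calculation was in view.

What do the structures show? The reactant `C[C@H:9]1C[N@@H+:3]1[O-:7]` is a ring of three atoms: N3, C9 and a methylene carbon. N3 carries the hydrogen H3 and the oxide oxygen O7, with a formal positive charge on nitrogen and a formal negative charge on oxygen. C9 carries a methyl group. In the product `C[CH2:9]C[N:3]=[O:7]` the ring is open. N3-H3 breaks, C9-N3 breaks, and C9-H3 forms. N3-O7 rises to a double bond.

How high did the forecaster think the barrier would be? The forecaster reasoned that opening the small ring and pairing the nitrogen's electrons with the oxide oxygen should release much energy, which should help. It thought the methyl group on C9 would stabilise positive charge arising there. The forecaster judged, though, that handing a hydrogen over the very bond that breaks would be awkward in a tight arrangement of three centres, and the barrier was expected to be raised by that.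

Where did it place the transition state? The forecaster argued that the energy release should keep it from being late, while the geometric demands on the hydrogen should keep it from being early. A central transition state was expected. The ring bond should be stretched beyond a normal single bond without being severed, and the bond from nitrogen to hydrogen should be lengthened only moderately.

Bond orders (Wiberg, IAO basis) and IAO charges are ours, at B3LYP-D3(BJ)/def2-SVP on the geometries of the RGD1 data set. The saddle point and the energies are that set's own: electronic energies at B3LYP-D3/TZVP in the gas phase, each side as the set optimised it. The set assigned the saddle point to this reaction with a trained classifier, and it reports no path followed from it at a DFT level. In the set the step runs the other way round, from the side told here as the product; the barrier at the set's level is counted from the set's own energies of the saddle point and of the side told here as the reactant.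

How long is the bond from nitrogen to hydrogen at the saddle point? The optimised structure has N3-H3 measuring 1.21 Å at the transition state. For this bond, the forecast of 1.25 Å for N3-H3 is 0.04 Å longer than the calculated value and counts as a hit.

And the ring bond? The same geometry shows C9-N3 measuring 2.13 Å. The forecast of 2.00 Å for C9-N3 is 0.13 Å shorter than the calculated value and counts as a hit. The new bond appears as C9-H3 measuring 1.58 Å.

How far has each bond changed there? By the bond orders, C9-N3 has made 64% of its change in bond order, while N3-H3 has made 29% of its change in bond order. For the forming bond, C9-H3 has made 28% of its change in bond order. Over all of them, the three forming and breaking bonds have made 40% of their change in bond order on average. On the position of the saddle point: the blind forecast that the transition state would be central holds: this is a central transition state.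

What do the energies say? The calculation finds a -27.2 kcal/mol reaction energy. The way back has a reverse barrier above the product that comes to 44.2 kcal/mol. In the forward direction the saddle point stands at a barrier of 16.9 kcal/mol above the reactant. As to that height, the blind forecast of 32.0 kcal/mol for the barrier lies 15.1 kcal/mol over the calculated value.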